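`C[C@:5]1(C2OCCO2)[CH2:2][O:1][C:6]1=O>>C[C:5](C1OCCO1)=[C:6]=O.[CH2:2]=[O:1]`

`C[C@:5]1(c2ccncc2)[CH2:2][O:1][C:6]1=O>>C[C:5](c1ccncc1)=[C:6]=O.[CH2:2]=[O:1]`

The two reactions shown share their class: either one, taken from left to right as drawn, is a [2+2] cycloreversion of a beta-lactone to a ketene and a carbonyl compound.

One thing differs between the two structures: the group on C5. The 1,3-dioxolan-2-yl member has there a five-membered ring with two oxygens, attached through the carbon between them; the 4-pyridyl member has a six-membered ring with one nitrogen, attached through the carbon opposite it.

Left-hand side of each reaction, one molecule: a four-membered ring of three carbons and one oxygen. Read round the ring, the atoms are C5, which also bears a methyl group; C2, a methylene; O1; and C6, the carbonyl carbon, bonded back to C5. Right-hand side, two molecules: a ketene holding C5 and C6, and formaldehyde, made up of C2 and O1.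

Bond bookkeeping, the same for both members: C5-C2 breaks and O1-C6 breaks, so the ring is gone. C5-C6 rises to a double bond, and C2-O1 rises to a double bond.

Worth keeping straight: the changed group sits right on C5, one of the atoms whose bonds change, on both sides of the arrow: on the left on a ring atom, on the right on the ketene carbon double-bonded to C6.

The same structures, those optimised in the gas phase, are used in both media; two reaction energies within 1.0 kcal/mol of each other are too close to call; otherwise the more negative one is named as the lower; either member's reaction energy is a difference between the separate, relaxed molecules of the two sides: right-hand side less left-hand side; what is compared throughout is the electronic reaction energy at B3LYP-D3(BJ)/def2-SVP.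

In the gas phase the 1,3-dioxolan-2-yl member shows a reaction energy of 40.1 kcal/mol, the 4-pyridyl member one of 33.9 kcal/mol, so that the 4-pyridyl member lies 6.2 kcal/mol lower.

The 1,3-dioxolan-2-yl member has a reaction energy of 40.0 kcal/mol in a conductor-like polarizable continuum model of toluene, the 4-pyridyl member one of 33.9 kcal/mol: a difference of 6.1 kcal/mol, and the 4-pyridyl member lies lower.

On paper, the 4-pyridyl member's reaction forwards and the 1,3-dioxolan-2-yl member's backwards add up to an exchange, whose energy is the 4-pyridyl member's reaction energy less the 1,3-dioxolan-2-yl member's.

From the gas phase to the conductor-like model of toluene, -0.1 kcal/mol is the shift of the 1,3-dioxolan-2-yl member's reaction energy and 0.0 kcal/mol that of the 4-pyridyl member's; the difference between the two changes by 0.1 kcal/mol, from -6.2 kcal/mol to -6.1 kcal/mol.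

For 170 pairs from 138 reactions of the class, by size, reaction energies shift by 0.2 kcal/mol in the median and differences change by 0.2 kcal/mol; eight in ten differences change by no more than 0.5 kcal/mol; for the 136 pairs that can be ranked in the gas phase, the ranking in the conductor-like model of toluene is the same in 135, reversed in none and too close to call in 1; this pair is part of that count.

For one more pair from the class, take the difference as it stands in the gas phase and use that value in the conductor-like model of toluene: eight pairs out of ten stay within 0.5 kcal/mol; of the 136 ranked pairs the ranking survives in 135; here the difference is no steadier than a single reaction energy, whose median shift is 0.2 kcal/mol against 0.2 kcal/mol; what is measured is the change of medium, not the error of the continuum model.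

Held against that rule, this pair's difference changes by 0.1 kcal/mol, within the rule's 0.5 kcal/mol; the ranking is the same both times: the 4-pyridyl member lies lower in the gas phase and in the conductor-like model of toluene.

How often such an estimate holds was counted on some computed cases of the class; for further cases it may hold less often.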